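`C[n:1]1[n:2][n:4][c:3](-c2ccc(OC(F)(F)F)o2)[n:5]1`

How high is the barrier of this step, and what does that number mean once the kind of energy and the level of theory change?

The five-membered ring holds N1, N2, N4, C3 and N5. A methyl group sits on N1, and C3 bears a furan ring that carries a trifluoromethoxy group. The step as drawn is `C[n:1]1[n:2][n:4][c:3](-c2ccc(OC(F)(F)F)o2)[n:5]1>>C[N-:1][N+:5]#[C:3]c1ccc(OC(F)(F)F)o1.[N:2]#[N:4]`. The step drawn here, read from left to right, is a loss of dinitrogen from a 2,5-disubstituted tetrazole to a nitrile imine. C3-N4 and N1-N2 break, which sets N2 and N4 free as dinitrogen and leaves N1, N5 and C3 in the nitrile imine `C[N-][N+]#Cc1ccc(OC(F)(F)F)o1`.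

The forecaster reasoned that opening the ring would cost its stabilisation before the triple bond of dinitrogen had developed. The furan ring should spread the positive charge developing on the C3-N5 unit and ease the barrier somewhat. The forecaster mistakenly expected the methyl group on N1 to help to carry the negative charge there, but methyl is a weak electron donor, not an acceptor. The forecaster thought the new bonds of dinitrogen and the nitrile imine would repay the lost ring and sigma bonds only in part. It judged the nitrile imine a reactive and poorly stabilised dipole, and it concluded that the step should be uphill in electronic energy.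

Unless something else is named, an energy here is an electronic energy at ωB97M-V/def2-TZVP on geometries from B3LYP-D3(BJ)/def2-SVP in the gas phase, and a barrier is counted from the reactant at its lowest located minimum. The calculation finds a barrier of 51.6 kcal/mol in electronic energy above the reactant at its lowest located minimum at ωB97M-V/def2-TZVP//B3LYP-D3(BJ)/def2-SVP in the gas phase. The blind forecast of 40.0 kcal/mol for the barrier in electronic energy above the reactant at its lowest located minimum at ωB97M-V/def2-TZVP//B3LYP-D3(BJ)/def2-SVP in the gas phase was 11.6 kcal/mol too low.

With zero-point energy the saddle point stands at a barrier of 47.8 kcal/mol in electronic energy with zero-point energy above the reactant at its lowest located minimum at ωB97M-V/def2-TZVP//B3LYP-D3(BJ)/def2-SVP in the gas phase. Enthalpy gives a barrier of 48.5 kcal/mol in enthalpy above the reactant at its lowest located minimum at ωB97M-V/def2-TZVP//B3LYP-D3(BJ)/def2-SVP in the gas phase. Free energy with harmonic vibrations gives a barrier of 46.6 kcal/mol in free energy (harmonic, 1 atm) above the reactant at its lowest located minimum at ωB97M-V/def2-TZVP//B3LYP-D3(BJ)/def2-SVP in the gas phase. The other standard state gives a barrier of 46.6 kcal/mol in free energy (harmonic, 1 M) above the reactant at its lowest located minimum at ωB97M-V/def2-TZVP//B3LYP-D3(BJ)/def2-SVP in the gas phase.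

The treatment of low modes after Grimme gives each vibration an entropy between that of a harmonic oscillator and that of a free rotor, the closer to the rotor the softer the vibration, while zero-point energy and enthalpy stay harmonic. With that treatment the calculation arrives at a barrier of 47.0 kcal/mol in free energy (low modes after Grimme, 1 atm) above the reactant at its lowest located minimum at ωB97M-V/def2-TZVP//B3LYP-D3(BJ)/def2-SVP in the gas phase, and at the other standard state at a barrier of 47.0 kcal/mol in free energy (low modes after Grimme, 1 M) above the reactant at its lowest located minimum at ωB97M-V/def2-TZVP//B3LYP-D3(BJ)/def2-SVP in the gas phase.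

As for the level of theory, with the saddle point and the minima on both sides kept as optimised at B3LYP-D3(BJ)/def2-SVP, the barrier in electronic energy above the reactant at its lowest located minimum in the gas phase comes to 43.9 kcal/mol at B3LYP-D3(BJ)/def2-SVP, 42.4 kcal/mol at B3LYP/6-31G(d), 51.1 kcal/mol at M06-2X/def2-TZVP and 51.6 kcal/mol at ωB97M-V/def2-TZVP. Set against B3LYP-D3(BJ)/def2-SVP, B3LYP/6-31G(d)//B3LYP-D3(BJ)/def2-SVP lowers the barrier, counted from the reactant at its lowest located minimum, by 1.5 kcal/mol, both in electronic energy in the gas phase. In the same comparison, set against B3LYP-D3(BJ)/def2-SVP, M06-2X/def2-TZVP//B3LYP-D3(BJ)/def2-SVP raises the barrier, counted from the reactant at its lowest located minimum, by 7.2 kcal/mol, both in electronic energy in the gas phase.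

The step closes with a reaction energy in electronic energy between the minima at the two ends of the path at B3LYP-D3(BJ)/def2-SVP in the gas phase that comes to 21.5 kcal/mol. The path also carries a reaction energy in electronic energy between the minima at the two ends of the path at ωB97M-V/def2-TZVP//B3LYP-D3(BJ)/def2-SVP in the gas phase that comes to 23.7 kcal/mol. The two sides show a reaction energy in electronic energy between the separate, relaxed molecules of the two sides at ωB97M-V/def2-TZVP//B3LYP-D3(BJ)/def2-SVP in the gas phase that comes to 25.1 kcal/mol. Concerning the reaction energy, the blind forecast of 14.0 kcal/mol for the reaction energy in electronic energy between the separate, relaxed molecules of the two sides at ωB97M-V/def2-TZVP//B3LYP-D3(BJ)/def2-SVP in the gas phase was 11.1 kcal/mol too low.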